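`CC/[CH:1]=[N+:6](/C)[O-:2].CO[CH:7]=[CH2:8]>>CC[C@H:1]1[N:6](C)[O:2][C@H:7](OC)[CH2:8]1`

`CC/[CH:1]=[N+:6](/C)[O-:2].C[CH:7]=[CH2:8]>>CC[C@@H:1]1[N:6](C)[O:2][C@@H:7](C)[CH2:8]1`

One class holds both reactions shown: taken from left to right as drawn, either one is a 1,3-dipolar cycloaddition of a nitrone to an alkene.

Both reactions start from one and the same nitrone: C1 carries an ethyl group and is double-bonded to N6, N6 carries a methyl group and the positive charge, and O2 on N6 carries the negative charge. Beside it on the left-hand side stands an alkene with its double bond between C7 and C8, C8 being a bare methylene end. The right-hand side of each reaction is a single molecule with no formal charges: a saturated five-membered ring of C1, N6, O2, C7 and C8. Two bonds are new there: C1-C8 forms and O2-C7 forms. C1-N6 drops to a single bond, and C8-C7 drops to a single bond, so neither double bond remains. The one group that is changed sits on C7: the methoxy member has a methoxy group there, attached through its oxygen, and the methyl member has a methyl group. On the left-hand side that group stands on an alkene carbon, an atom whose bonds change. On the right-hand side it stands on that same atom, C7, now a ring carbon bonded to O2 and C8.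

At neither level is a structure relaxed again: reactants and products stand as optimised at B3LYP-D3(BJ)/def2-SVP; what is compared throughout is the electronic reaction energy in the gas phase; for both members the reaction energy is taken between the separate, relaxed molecules of the two sides, right-hand side less left-hand side; two reaction energies within 1.0 kcal/mol of each other are too close to call; otherwise the more negative one is named as the lower.

At B3LYP-D3(BJ)/def2-SVP the reaction energy of the methoxy member is -33.4 kcal/mol and that of the methyl member -30.6 kcal/mol: the methoxy member is lower in reaction energy by 2.8 kcal/mol.

The methoxy member's reaction energy at ωB97M-V/def2-TZVP amounts to -36.9 kcal/mol, the methyl member's to -34.7 kcal/mol; the methoxy member's reaction energy is the lower of the two, by 2.2 kcal/mol.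

Subtracting the methoxy member's reaction energy from the methyl member's gives the energy of a formal exchange: the methyl member's reaction forwards, the methoxy member's backwards.

The shifts from B3LYP-D3(BJ)/def2-SVP to ωB97M-V/def2-TZVP are -3.5 kcal/mol (the methoxy member) and -4.1 kcal/mol (the methyl member): the difference goes from +2.8 kcal/mol to +2.2 kcal/mol, a change of 0.6 kcal/mol.

The count for this class covers 534 pairs built from 643 reactions: this change of level shifts a reaction energy by 3.7 kcal/mol and the difference within a pair by 0.8 kcal/mol, median sizes; in eight pairs out of ten the difference changes by at most 1.6 kcal/mol; a lower member is named at B3LYP-D3(BJ)/def2-SVP in 385 pairs; at ωB97M-V/def2-TZVP that member stays lower in 341, gives way in 1, and the call is too close in 43; this pair was itself counted for the class.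

If a further pair from the class is to be judged, no correction is applied: the difference at B3LYP-D3(BJ)/def2-SVP is taken over at ωB97M-V/def2-TZVP, and eight times out of ten that misses by 1.6 kcal/mol or less; the lower member stays the lower in 341 of 385 pairs that can be ranked; a difference changes by 0.8 kcal/mol in the median, a reaction energy on its own shifts by 3.7 kcal/mol: at least twice as much; the 1.6 kcal/mol reflects how the differences scatter, not how accurate either level is.

Carried over unchanged, this pair's difference would be off by 0.6 kcal/mol, within the 1.6 kcal/mol allowed; and the methoxy member keeps the lower reaction energy from B3LYP-D3(BJ)/def2-SVP to ωB97M-V/def2-TZVP.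

How often such an estimate holds was counted on some computed cases of the class; for further cases it may hold less often.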